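`O=C[c:4]1nc[cH:6][n:9][n:8]1.CC(C)(C=O)[C:1]#[CH:3]`

You have C4-C1 and C6-C3 to make and C4-N8 and N9-C6 to break in `O=C[c:4]1nc[cH:6][n:9][n:8]1.CC(C)(C=O)[C:1]#[CH:3]>>CC(C)(C=O)[c:1]1[c:4](C=O)nc[cH:6][cH:3]1.[N:9]#[N:8]`. As drawn, from left to right, this step is a Diels-Alder reaction of a triazine or pyridazine with an alkyne in which dinitrogen leaves in the same kinetic step. From the saddle point the path followed at this level leads down to the aromatic ring and dinitrogen and passes the bicyclic adduct's geometry without stopping at a minimum.

What are the two molecules? One is `O=C[c:4]1nc[cH:6][n:9][n:8]1`, a triazine: a six-membered ring of three nitrogen atoms and three carbon atoms. N8 and N9 are neighbours in it, with N8 bonded to C4 and N9 bonded to C6. C4 carries a formyl group, and C6 carries a hydrogen. The unlabelled nitrogen is the other ring neighbour of C4, and an unlabelled ring carbon with its hydrogen links that nitrogen to C6.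

And the partner? It is `[CH:3]#[C:1]C(C)(C)C=O`, an alkyne whose triple bond joins C1 and C3. C3 carries a hydrogen. C1 carries a quaternary carbon that bears two methyl groups and a formyl group.

Which alkyne carbon meets which ring carbon? The labels pair C1, the end with the quaternary carbon, with the formyl-bearing C4, and C3, the end with the hydrogen, with C6.

What leaves? N8 and N9 go off as a molecule of their own, `N#N`, with a triple bond between them. What is new in the other product, `CC(C)(C=O)[c:1]1[cH:3][cH:6]cn[c:4]1C=O`? It holds a pyridine ring, and C1-C3 is now one of the bonds of that ring. In it C1 and C4 are neighbours, each bearing its group, and C3 and C6 are neighbours, each bearing a hydrogen.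

On geometries from B3LYP-D3(BJ)/def2-SVP throughout: electronic energies in the gas phase, with barriers from the separated molecules. This step's barrier reads 18.3 kcal/mol at B3LYP-D3(BJ)/def2-SVP and 22.6 kcal/mol at B3LYP-D3(BJ)/def2-TZVP, a move by +4.3 kcal/mol. In its class the 296 steps computed alike have a median move of +3.5 kcal/mol; eight of ten of those steps lie between +2.7 kcal/mol and +5.0 kcal/mol: this step lies inside that span. For a next step computed alike expect the barrier at B3LYP-D3(BJ)/def2-TZVP within 1.5 kcal/mol of its barrier at B3LYP-D3(BJ)/def2-SVP plus the class's median: no fewer than eight of ten counted steps lay within the allowance. Left as it stands, this step's 18.3 kcal/mol at B3LYP-D3(BJ)/def2-SVP lies 4.3 kcal/mol from its barrier at B3LYP-D3(BJ)/def2-TZVP; counting the median in, the sum is 21.8 kcal/mol, the distance 0.8 kcal/mol: within the allowance. This step is itself among the 296 steps counted.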